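`CO[c:9]1[cH:1][cH:3]o[cH:8]1.Fc1cc(F)cc(C[CH:2]=[O:5])c1`

The methoxy group sits on C9 of the five-membered furan ring, right next to C8, and C8 and C3 are the two ring carbons that flank the ring oxygen. On the other partner, the aldehyde carbon C2 carries a methylene that leads to a difluorophenyl ring, and O5 is the carbonyl oxygen. The step as drawn is `CO[c:9]1[cH:1][cH:3]o[cH:8]1.Fc1cc(F)cc(C[CH:2]=[O:5])c1>>CO[C:9]1=[CH:1][C@@H:3]2O[C@H:8]1[O:5][C@H:2]2Cc1cc(F)cc(F)c1`. As drawn, from left to right, this step is a hetero-Diels-Alder reaction of a diene with a heterodienophile. The new bonds are C3-C2 and C8-O5. C2-O5 drops to a single bond, C3-C1 and C9-C8 drop to single bonds, and C1-C9 rises to a double bond. At the transition state the reacting atoms form a ring of six atoms on this exo path.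

One would expect the furan ring to resist because it would have to give up its ring stabilisation. The forecaster reasoned that a carbonyl would be a demanding partner and that this aldehyde would not be strongly activated. The forecaster thought the methoxy group would ease the step a little by raising the electron density of the furan. Two new sigma bonds should replace a carbonyl pi bond and a furan pi bond. The forecaster judged that this gain would outweigh the lost ring stabilisation and the tight bicyclic frame, so the adduct should lie below the separated molecules.

How high is the climb? What follows is electronic energy at ωB97M-V/def2-TZVP on geometries from B3LYP-D3(BJ)/def2-SVP in the gas phase, with each barrier counted from the separated molecules, wherever nothing else is named. The calculation finds a 23.2 kcal/mol barrier in electronic energy above the separated molecules at ωB97M-V/def2-TZVP//B3LYP-D3(BJ)/def2-SVP in the gas phase. The blind forecast of 29.0 kcal/mol for the barrier in electronic energy above the separated molecules at ωB97M-V/def2-TZVP//B3LYP-D3(BJ)/def2-SVP in the gas phase turned out 5.8 kcal/mol too high.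

That count starts from the separated molecules. The two partners also form a complex, and counting from it gives a 31.7 kcal/mol barrier in electronic energy above the complex of the two partners at ωB97M-V/def2-TZVP//B3LYP-D3(BJ)/def2-SVP in the gas phase. As for the gap between the two starting points, counted from the complex of the two partners the barrier in electronic energy at B3LYP-D3(BJ)/def2-SVP in the gas phase is 11.5 kcal/mol higher than counted from the separated molecules. The depth of the complex is no sharp number here: in a double-zeta basis close partners borrow each other's basis functions, and that lowers both the complex and the transition state by a few kcal/mol against the separated molecules.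

Now keep the structures and change the method. One set of structures, the saddle point and the minima on both sides as optimised at B3LYP-D3(BJ)/def2-SVP, gives a barrier in electronic energy above the separated molecules in the gas phase of 20.5 kcal/mol at B3LYP-D3(BJ)/def2-SVP, 18.9 kcal/mol at B3LYP-D3(BJ)/6-31G(d), 22.8 kcal/mol at M06-2X/6-311+G(d,p), 22.2 kcal/mol at ωB97X-D/def2-SVP and 23.2 kcal/mol at ωB97M-V/def2-TZVP. Taking the shifts one at a time, set against B3LYP-D3(BJ)/def2-SVP, B3LYP-D3(BJ)/6-31G(d)//B3LYP-D3(BJ)/def2-SVP lowers the barrier, counted from the separated molecules, by 1.6 kcal/mol; both barriers are in electronic energy in the gas phase. In the other direction, set against B3LYP-D3(BJ)/def2-SVP, M06-2X/6-311+G(d,p)//B3LYP-D3(BJ)/def2-SVP raises the barrier, counted from the separated molecules, by 2.3 kcal/mol; both barriers are in electronic energy in the gas phase. Likewise, set against B3LYP-D3(BJ)/def2-SVP, ωB97X-D/def2-SVP//B3LYP-D3(BJ)/def2-SVP raises the barrier, counted from the separated molecules, by 1.7 kcal/mol; both barriers are in electronic energy in the gas phase.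

Where the step leads is the last question. The step has a reaction energy of -6.3 kcal/mol in electronic energy between the separate, relaxed molecules of the two sides at ωB97M-V/def2-TZVP//B3LYP-D3(BJ)/def2-SVP in the gas phase. The blind forecast of -7.0 kcal/mol for the reaction energy in electronic energy between the separate, relaxed molecules of the two sides at ωB97M-V/def2-TZVP//B3LYP-D3(BJ)/def2-SVP in the gas phase turned out 0.7 kcal/mol too low, which counts as a hit. The path has a reaction energy of 6.9 kcal/mol in electronic energy between the minima at the two ends of the path at ωB97M-V/def2-TZVP//B3LYP-D3(BJ)/def2-SVP in the gas phase. The same path has a reaction energy of 13.6 kcal/mol in electronic energy between the minima at the two ends of the path at B3LYP-D3(BJ)/def2-SVP in the gas phase.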